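Which groups sit on or next to the reacting atoms in `COC(=O)OC[C:7](C)=[O+:6][BH3-:5]>>COC(=O)OC[C@H:7](C)[O:6][BH2:5]`? As drawn, from left to right, this step is a hydride shift from boron to carbon in the Lewis adduct of a borane and a carbonyl compound.

What stands around the reacting atoms on the left? The carbonyl carbon C7 bears a methyl group and a methylene group, and its double bond runs to O6. O6 is also bonded to boron, B5. B5 holds three hydrogens, H5 among them, and carries a formal negative charge, while O6 carries a formal positive charge. The adduct as a whole is neutral.

What lies beyond the methylene group? Its carbon is bonded to an oxygen, and that oxygen to the carbonyl carbon of a methyl carbonate group, which ends in a methoxy group. The methylene carbon and this one oxygen stand between C7 and the carbonate carbon. Neither the methyl group on C7 nor any bond of this chain changes as drawn.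

Which bonds change? One bond breaks, B5-H5, and one forms, H5-C7. The carbon-oxygen bond C7-O6 drops to a single bond. B5-O6 is drawn as a single bond on both sides.

What is new in the product? C7 now bears four different substituents: the former H5, O6, the methyl group and the methylene group. The structure is drawn with a defined configuration at this centre. B5 has two hydrogens and O6 as its three neighbours, and both formal charges are gone.

Electronic energies in the gas phase, barriers from the reactant at its lowest located minimum; both levels on geometries from B3LYP-D3(BJ)/def2-SVP. -2.1 kcal/mol: by so much this step's barrier moves from B3LYP-D3(BJ)/def2-SVP, 16.6 kcal/mol, to ωB97M-V/def2-TZVP, 14.5 kcal/mol. For that change the class's median is -1.7 kcal/mol over 151 steps computed alike; eight of ten lie between -2.6 kcal/mol and -0.8 kcal/mol; this step lies inside that span. What to allow for on a next step of this class computed alike: 0.9 kcal/mol around the barrier at B3LYP-D3(BJ)/def2-SVP with the class's median added, as in eight of ten or more of these steps. On this step itself 16.6 kcal/mol with the median added gives 14.9 kcal/mol, 0.4 kcal/mol from the 14.5 kcal/mol at ωB97M-V/def2-TZVP: within that allowance; without the median added the miss is 2.1 kcal/mol; this step is itself among the 151 steps counted.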